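`C[C:5](C)=[N:7]O[C:3](=O)[NH2:4]`

Two bonds have to be made and one broken in this step: C5-N4 forms, C3-N7 forms, and C3-N4 breaks. In the reactant `C[C:5](C)=[N:7]O[C:3](=O)[NH2:4]` the amino nitrogen N4 sits on the carbonyl carbon C3, which is linked through an oxygen atom to N7, and N7 is doubly bonded to C5, the carbon that bears the two methyl groups. In the product `C[C:5](C)([N:7]1O[C:3]1=O)[NH2:4]` N4 has moved onto C5, while N7, the oxygen atom and C3 make up a three-membered ring that keeps its carbonyl group. The bond C5-N7 drops to a single bond. At the saddle point the reacting atoms C3, N4, C5 and N7 form a ring of four atoms.

The saddle point and the minima on both sides of it were optimised once, and each further level enters as a single point on those structures. What remains open can be put as questions. How high is the barrier of this amino shift? How many kilocalories per mole does the number move when the level is changed while the structures are kept? Which way does each change go?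

The convention comes ahead of any energy: the level is B3LYP-D3(BJ)/def2-SVP in the gas phase and the energies are given in electronic energy, unless something else is named; a barrier is counted from the minimum at the reactant end of the path. For the climb from the reactant minimum to the four-atom ring, the calculation gives a barrier in electronic energy above the minimum at the reactant end of the path at B3LYP-D3(BJ)/def2-SVP in the gas phase that comes to 68.0 kcal/mol. The second level in the series yields a barrier in electronic energy above the minimum at the reactant end of the path at B3LYP/def2-SVP//B3LYP-D3(BJ)/def2-SVP in the gas phase that comes to 70.3 kcal/mol. The third level yields a barrier in electronic energy above the minimum at the reactant end of the path at M06-2X/def2-TZVP//B3LYP-D3(BJ)/def2-SVP in the gas phase that comes to 66.0 kcal/mol.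

The reaction energies are taken in the same order of levels. Between the two minima the calculation gives a reaction energy in electronic energy between the minima at the two ends of the path at B3LYP-D3(BJ)/def2-SVP in the gas phase that comes to 38.1 kcal/mol. Next comes a reaction energy in electronic energy between the minima at the two ends of the path at B3LYP/def2-SVP//B3LYP-D3(BJ)/def2-SVP in the gas phase that comes to 40.1 kcal/mol. The series closes with a reaction energy in electronic energy between the minima at the two ends of the path at M06-2X/def2-TZVP//B3LYP-D3(BJ)/def2-SVP in the gas phase that comes to 35.1 kcal/mol.

There remain the shifts of the barrier against the level of the geometry. According to the calculation, in electronic energy in the gas phase, the change from B3LYP-D3(BJ)/def2-SVP to B3LYP/def2-SVP//B3LYP-D3(BJ)/def2-SVP raises the barrier, counted from the minimum at the reactant end of the path, by 2.3 kcal/mol. For the other level the calculation shows that, in electronic energy in the gas phase, the change from B3LYP-D3(BJ)/def2-SVP to M06-2X/def2-TZVP//B3LYP-D3(BJ)/def2-SVP lowers the barrier, counted from the minimum at the reactant end of the path, by 2.0 kcal/mol.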